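The question: in the step `O=c1o[cH:7][cH:8][cH:9][cH:2]1.CC[C:4](C)=[CH2:5]>>CC[C@@:4]1(C)[C@H:2]2C(=O)O[C@H:7]([CH:8]=[CH:9]2)[CH2:5]1`, how high is the barrier, and what does the transition state look like?

The forecaster thought that the ring would serve as a four-carbon diene ending in C2 and C7. As drawn, from left to right, this step is a Diels-Alder reaction of a 2-pyrone with an alkene. Partner A is `O=c1[cH:2][cH:9][cH:8][cH:7]o1`, which bears C2, C7, C8 and C9, and partner B is `[CH2:5]=[C:4](C)CC`, which bears C4 and C5. As drawn, C2 stands next to the carbonyl carbon and C7 is bound to the ring oxygen. C4 bears the methyl and ethyl groups, and C5 is the terminal methylene. The two new bonds are C2-C4 and C7-C5. Comparing the two drawings, C4-C5, C2-C9 and C8-C7 drop to single bonds and C9-C8 rises to a double bond.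

For the barrier, the forecaster reasoned that partner A would be a sluggish diene. It argued that the diene part was tied into a lactone whose delocalization had to be sacrificed, and it thought that the ring carbons were not electron-rich. It reasoned that partner B carried only alkyl groups, so that neither partner should strongly polarize the other. It assumed that the quaternary centre being built at C4 would add to the cost. The forecaster guessed a figure for the barrier on these grounds.

For the lengths, the forecaster reasoned that C5 would be open to attack as a terminal methylene, and it mistook C7 for the more nucleophilic end of the diene, which in this pyrone is C2. It expected C7-C5 to be the shorter partial bond at the transition state. It expected C2-C4 to stay noticeably longer, with the carbon next to the carbonyl meeting the alkyl-bearing C4. The forecaster reasoned that the reaction would release only a moderate amount of energy once the stabilization of the lactone was forfeited, and it concluded that the transition state should be central.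

The calculation locates a saddle point with a single imaginary frequency of 517i cm-1. The path runs in one stage. The optimised structure has a C2-C4 distance of 2.44 Å at the transition state. The forecast of 2.48 Å for C2-C4 came out 0.04 Å too long, which counts as a hit. At the other end of the ring stands a C7-C5 distance of 2.05 Å. The forecast of 2.12 Å for C7-C5 came out 0.07 Å too long, which counts as a hit. For comparison, the finished product has a C2-C4 distance of 1.58 Å at the product end of the path and a C7-C5 distance of 1.54 Å.

To follow the bonding, note that charges are IAO charges and bond orders are Wiberg bond orders in the IAO basis, at B3LYP-D3(BJ)/def2-SVP. The saddle point carries a C2-C4 bond order of 0.29 at the transition state and a C7-C5 bond order of 0.47. Inside the ring stand a C9-C8 bond order of 1.49, a C2-C9 bond order of 1.38 and a C8-C7 bond order of 1.30. The alkene carbons of partner B share a C4-C5 bond order of 1.43. In the motion across the saddle point, of the stretching of the two forming bonds in the imaginary mode, C7-C5 makes up 71%. C7-C5 is further along than C2-C4 at the transition state. Measured against the whole path, C2-C4 stands at 31% of its change in bond order at the transition state, and C7-C5 stands at 48% of its change in bond order. On average the two forming bonds stand at 39% of their change in bond order. As to the place of the saddle point on the path, the blind forecast that the transition state would be central does not hold: the saddle point is early.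

How do the two partners stand toward each other electronically? Across the frontier orbitals, A gap of 7.2 eV from the HOMO of partner A to the LUMO of partner B at B3LYP-D3(BJ)/def2-SVP stands beside a gap of 4.8 eV from the HOMO of partner B to the LUMO of partner A at B3LYP-D3(BJ)/def2-SVP. At the saddle point, partner A has taken up 0.11 e of charge at the transition state, and partner B has given up 0.11 e of charge at the transition state.

What remains is the energy. What follows is electronic energy at ωB97M-V/def2-TZVP on geometries from B3LYP-D3(BJ)/def2-SVP in the gas phase, with each barrier counted from the complex of the two partners, wherever nothing else is named. Between the two ends of the path stands a reaction energy that comes to -24.6 kcal/mol between the minima at the two ends of the path, in electronic energy at ωB97M-V/def2-TZVP//B3LYP-D3(BJ)/def2-SVP in the gas phase. Distortion and attraction meet at the saddle point: the 23.2 kcal/mol of electronic energy to distort partner A, the 14.2 kcal/mol of electronic energy to distort partner B and the electronic interaction energy of -20.3 kcal/mol between them add up to the barrier of 17.1 kcal/mol in electronic energy above the separated molecules at B3LYP-D3(BJ)/def2-SVP in the gas phase. For the step as a whole the calculation gives a barrier of 25.9 kcal/mol above the complex of the two partners, in electronic energy at ωB97M-V/def2-TZVP//B3LYP-D3(BJ)/def2-SVP in the gas phase. The blind forecast of 27.0 kcal/mol for the barrier in electronic energy above the complex of the two partners at ωB97M-V/def2-TZVP//B3LYP-D3(BJ)/def2-SVP in the gas phase came out 1.1 kcal/mol too high, which counts as a hit.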